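`[CH:6]#[N+:4][S-:1].C1C[CH:5]=[C:9](C2OCCO2)C1`

We have two bonds to make on this board, C6-C5 and S1-C9, and none to break outright, only C5-C9 and C6-N4 to take down by one bond order. The reaction as drawn is `[CH:6]#[N+:4][S-:1].C1C[CH:5]=[C:9](C2OCCO2)C1>>C1C[C@@H:5]2[CH:6]=[N:4][S:1][C@:9]2(C2OCCO2)C1`. As drawn, from left to right, this step is a 1,3-dipolar cycloaddition of a nitrile sulfide to an alkene.

Let us read the two partners. In `[CH:6]#[N+:4][S-:1]` the chain runs C6, N4, S1: C6 carries one hydrogen and is joined to N4 by the triple bond, N4 bears the formal plus charge, and S1 at the other end bears the formal minus charge. In `C1C[CH:5]=[C:9](C2OCCO2)C1` the double bond joins C5 and C9. C5 carries a hydrogen, and C9 carries the substituent, a ring with two oxygens, bound to C9 through the carbon that sits between those oxygens. The carbon ring of `C1=C(C2OCCO2)CCC1` has five members, and the ring with the two oxygens has five members too.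

Each alkene carbon takes one new partner: C5 gains C6, and C9 gains S1. On the right, C5-C9 drops to a single bond, C6-N4 stands as a double bond, and the formal charges on N4 and S1 are gone. The product, `C1=NS[C@]2(C3OCCO3)CCC[C@H]12`, has a new five-membered ring fused to the carbon ring.

Two conventions go on the board next. Unless something else is named, an energy here is an electronic energy at B3LYP-D3(BJ)/def2-SVP in the gas phase, and a barrier is counted from the complex of the two partners. Bond orders are Wiberg bond orders in the IAO basis and charges are IAO charges.

Now we walk along the path from the reactant end, and we put a finger on the pairs C6 and C5, S1 and C9. At 3% of the stretch of the path in which the bonds change the electronic energy at B3LYP-D3(BJ)/def2-SVP in the gas phase is 9.4 kcal/mol above the complex of the two partners, with C6-C5 at 2.65 Å (bond order 0.06), S1-C9 at 3.04 Å (0.06).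

Where does the transition state lie? The transition state comes at 25% of the stretch of the path in which the bonds change.

And how far have the bond changes come at that point? Judged by how far the bond changes have come at the transition state, 22% on average (under 40% early, over 60% late), the transition state is early; the per cent of the stretch says where it lies on the way, which is another measure.

How high does the transition state stand? The climb comes out as a barrier in electronic energy above the complex of the two partners at B3LYP-D3(BJ)/def2-SVP in the gas phase that comes to 12.2 kcal/mol, and right beside it stands a barrier in electronic energy above the complex of the two partners at ωB97M-V/def2-TZVP//B3LYP-D3(BJ)/def2-SVP in the gas phase that comes to 15.2 kcal/mol.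

The path has a single stage.

We look once more at C6-C5 and S1-C9. At 97% of the stretch of the path in which the bonds change the electronic energy at B3LYP-D3(BJ)/def2-SVP in the gas phase is 31.8 kcal/mol below the complex of the two partners, with C6-C5 at 1.53 Å (bond order 0.98), S1-C9 at 2.12 Å (0.84). The point at 97% of that stretch is not the path's end: its energy stands 9.8 kcal/mol above the minimum at the product end of the path. The step carries a reaction energy of -41.6 kcal/mol in electronic energy between the minima at the two ends of the path at B3LYP-D3(BJ)/def2-SVP in the gas phase. B3LYP-D3(BJ)/def2-SVP puts this step's reaction energy too high: on the same geometries ωB97M-V/def2-TZVP gives -49.7 kcal/mol.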